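Read the bonds off `C[C:2]([O:1][CH2:3][C:9](C1CC1)=[CH2:6])=[S:8]>>C[C:2](=[O:1])[S:8][CH2:6][C:9](C1CC1)=[CH2:3]`: S8-C6 has to be made, and O1-C3 has to be broken. As drawn, from left to right, this step is a [3,3] rearrangement of an O-allylic thiono compound to the S-allylic thiolo compound, drawn as one step.

What do you have on the left? C2 carries a methyl group, a double bond to S8 and a single bond to O1. O1 is bonded to the methylene carbon C3, C3 is bonded to C9, and C9 has a double bond to the terminal methylene carbon C6.

And on the right? You now have a molecule with sulfur as the link between the two halves: S8 is bonded to C2 and to the methylene carbon C6, C6 is bonded to C9, and C3 is the terminal methylene carbon.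

What happens to the other bonds of the drawing? C2-O1 rises to a double bond and S8-C2 drops to a single bond. On the other side, C3-C9 rises to a double bond and C9-C6 drops to a single bond.

What sits at the reacting atoms? C9, which lies between C3 and C6, bears a cyclopropyl group, a three-membered ring of carbon. C3 and C6 each bear two hydrogens.

Reaction energies are differences between the reactant and the product, each at its lowest located minimum; the geometries come from B3LYP-D3(BJ)/def2-SVP and stay the same at both levels; the energies are electronic, in the gas phase. From B3LYP-D3(BJ)/def2-SVP to ωB97M-V/def2-TZVP this step's reaction energy goes from -12.4 kcal/mol to -13.5 kcal/mol: the reaction energy shifts by -1.1 kcal/mol. Among the 344 steps counted for this class, shifts run from -1.9 kcal/mol to -0.8 kcal/mol in eight cases of ten, with a median of -1.3 kcal/mol; this step is among those counted and lies inside that span. On a further step of the class, its reaction energy at B3LYP-D3(BJ)/def2-SVP less 1.3 kcal/mol stands for the one at ωB97M-V/def2-TZVP; 0.6 kcal/mol is the margin, as far as that span reaches from the median; the margin is on the shift between the two levels alone, not on how accurate either level is. On this step: -12.4 kcal/mol less 1.3 kcal/mol gives -13.7 kcal/mol, against -13.5 kcal/mol at ωB97M-V/def2-TZVP, a gap of 0.2 kcal/mol, inside the margin.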